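`O=[N+]([O-])c1cccc(/[CH:5]=[S+:7]/[O-:2])c1.FC(F)(F)[C:4]#[CH:8]>>O=[N+]([O-])c1cccc([C@H:5]2[S:7][O:2][C:4](C(F)(F)F)=[CH:8]2)c1`

`CC(C)/[CH:5]=[S+:7]/[O-:2].FC(F)(F)[C:4]#[CH:8]>>CC(C)[C@H:5]1[S:7][O:2][C:4](C(F)(F)F)=[CH:8]1`

The pair shown is made of two reactions of a single class: from left to right as drawn, a 1,3-dipolar cycloaddition of a sulfine (a thiocarbonyl oxide) to an alkyne each time.

The 3-nitrophenyl member and the isopropyl member share the second molecule on the left-hand side, the alkyne `[CH:8]#[C:4]C(F)(F)F`, whose C4 bears the trifluoromethyl group and whose C8 bears hydrogen. Each also has a sulfine on that side, with the chain C5, S7, O2: C5 is doubly bonded to S7, and S7 is singly bonded to O2, with a formal positive charge on S7 and a formal negative charge on O2. The left-hand side of each reaction consists of these two separate molecules. The right-hand side is one molecule, with a ring of five atoms running C5, S7, O2, C4, C8 and back to C5, and no formal charge on any of them.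

The right-hand side has two bonds that the left-hand side lacks: C5-C8 forms, and O2-C4 forms. C5-S7 drops to a single bond. C8-C4, triple on the left-hand side, is double on the right-hand side. No pair of labelled atoms bonded on the left-hand side is separated on the right-hand side.

The one group changed is the substituent on C5, an atom whose bonds change. It stands directly on C5 on both sides: on the left-hand side at the sulfine carbon, on the right-hand side at the ring carbon that is bonded to S7 and C8 and also bears hydrogen. In the 3-nitrophenyl member, C5 is bonded to a carbon of the aryl ring, and the nitro group stands at the meta position, two ring bonds from that carbon. In the isopropyl member, C5 is bonded to the central carbon, which bears two methyl groups.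

What is compared throughout is the electronic reaction energy in the gas phase; which member has the lower, that is the more negative, reaction energy is said only for differences above 1.0 kcal/mol; for both members the reaction energy is taken between the separate, relaxed molecules of the two sides, right-hand side less left-hand side; at neither level is a structure relaxed again: reactants and products stand as optimised at B3LYP-D3(BJ)/def2-SVP.

The 3-nitrophenyl member has a reaction energy of -66.6 kcal/mol at B3LYP-D3(BJ)/def2-SVP, the isopropyl member one of -70.5 kcal/mol; the difference comes to 3.9 kcal/mol, and the lower value belongs to the isopropyl member.

Taken at B3LYP-D3(BJ)/def2-TZVP, the reaction energy is -48.6 kcal/mol in the 3-nitrophenyl member's case and -50.7 kcal/mol in the isopropyl member's; the isopropyl member's reaction energy is the lower of the two, by 2.1 kcal/mol.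

The difference, the isopropyl member's reaction energy less the 3-nitrophenyl member's, is itself a reaction energy: that of a formal exchange, the isopropyl member's reaction run forwards and the 3-nitrophenyl member's run backwards.

The 3-nitrophenyl member's reaction energy shifts by +18.0 kcal/mol between B3LYP-D3(BJ)/def2-SVP and B3LYP-D3(BJ)/def2-TZVP; the isopropyl member's shifts by +19.8 kcal/mol; that takes the difference from -3.9 kcal/mol to -2.1 kcal/mol: a change of 1.8 kcal/mol.

For 566 pairs from 461 reactions of the class, the median shift of a reaction energy is 18.9 kcal/mol in size, the median change of a difference 0.6 kcal/mol; eight in ten differences change by 1.3 kcal/mol or less; a lower member can be named at B3LYP-D3(BJ)/def2-SVP in 435 pairs: at B3LYP-D3(BJ)/def2-TZVP the same member is lower in 389, the other in none, and the call is too close in 46; this pair is part of that count.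

On a further pair from this class, the difference at B3LYP-D3(BJ)/def2-SVP is kept as the estimate at B3LYP-D3(BJ)/def2-TZVP, with 1.3 kcal/mol either way covering eight cases out of ten; in 389 of the 435 ranked pairs the lower member stays the same; for a single reaction energy the median shift is 18.9 kcal/mol, two times the difference's 0.6 kcal/mol or more; the counts compare one setting with the other and give no verdict on either level.

Held against that rule, this pair's difference changes by 1.8 kcal/mol, outside the rule's 1.3 kcal/mol; and the isopropyl member keeps the lower reaction energy from B3LYP-D3(BJ)/def2-SVP to B3LYP-D3(BJ)/def2-TZVP.

How often such an estimate holds was counted on some computed cases of the class; for further cases it may hold less often.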